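The bonds to be made and broken carry their atom labels in this reaction: `FC(F)(F)[C:6]#[N+:5][O-:4].C[C:8](C)=[N:1]C(F)(F)F>>C[C:8]1(C)[O:4][N:5]=[C:6](C(F)(F)F)[N:1]1C(F)(F)F`. The step drawn here, read from left to right, is a 1,3-dipolar cycloaddition of a nitrile oxide to an imine.

Look at the left-hand molecule. It is trifluoroacetonitrile oxide, a chain of three reacting atoms: C6, N5 and O4. C6 is triply bonded to N5 and bears a trifluoromethyl group. N5 carries the formal positive charge. O4, singly bonded to N5, carries the formal negative charge.

Now the right-hand molecule. What does it bring? It is an imine with one double bond, N1-C8. C8 bears two methyl groups, and N1 bears a trifluoromethyl group. The reaction therefore holds two trifluoromethyl groups, one on C6 and one on N1.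

Which atoms become joined? Read the labels across the arrow. C6 forms a new bond to N1, and O4 forms a new bond to C8. Those are the two new bonds, C6-N1 and O4-C8.

Does any bond break? None does as drawn: every pair of atoms bonded on the left is still bonded on the right. What you see instead is a change of drawn bond order in two places. C6-N5 is triple on the left and double on the right. N1-C8 drops to a single bond. O4-N5 is drawn single on both sides, so the structures give you no change to report for it.

At the saddle point the reacting atoms form a ring of five atoms.

And what is new in the product? It has a five-membered ring made of O4, N5, C6, N1 and C8, and it carries no formal charge. The two methyl groups on C8 and the trifluoromethyl groups on C6 and N1 stay where they were drawn.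

Both barriers count from the separated molecules, at B3LYP-D3(BJ)/def2-SVP, with geometries and harmonic frequencies of that level, as ideal gases at 298.15 K and 1 atm each; in this class two molecules meet at the saddle point. From electronic to Gibbs free energy a barrier adds three changes: zero-point energy, thermal enthalpy, and entropy times minus the temperature. In electronic energy 6.4 kcal/mol, in free energy 21.1 kcal/mol: this reaction's correction comes to +14.7 kcal/mol. By itself the entropy term is +14.6 kcal/mol: two molecules that moved freely are one unit at the saddle point, and that motion is now vibration. Over 57 counted reactions of the class: a median of +13.4 kcal/mol, +11.7 kcal/mol to +14.5 kcal/mol for four in five; here it lies over that range. What to try on a further reaction of the class: add 13.4 kcal/mol, allow a margin of 1.7 kcal/mol; at least four cases in five stayed inside that. 6.4 kcal/mol plus 13.4 kcal/mol makes 19.8 kcal/mol; computed: 21.1 kcal/mol; the gap, 1.3 kcal/mol, lies inside the margin; the margin is the longer of that range's two sides from the median, so a reaction beyond the end nearer the median can still lie inside it.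

How often such an estimate holds was counted on some computed cases of the class; for further cases it may hold less often.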